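The groups at the reacting atoms can be read from `FC(F)(F)c1ccc([C:9](=[O:4])[N-:5][N+:2]#[C:6]c2ccccc2)cc1>>FC(F)(F)c1ccc(-[c:9]2[o:4][c:6](-c3ccccc3)[n:2][n:5]2)cc1`. As drawn, from left to right, this step is a ring closure of an N-acyl nitrile imine to a 1,3,4-oxadiazole. C9 carries a benzene ring with a trifluoromethyl group in the para position, and it is bonded to O4 by a double bond and to N5 by a single bond. C6 carries an unsubstituted phenyl ring and is triply bonded to N2. N5 and N2 are bonded to each other, and this pair of nitrogens links C9 and C6 in an open chain. N5 bears a formal negative charge and N2 a formal positive charge, and the reactant is neutral overall. The oxygen O4 has one neighbouring atom in the reactant, and C6 has two. Reactant and product are isomers: the step takes place within one molecule, and no atom enters or leaves. The product contains a five-membered ring made of one oxygen, two nitrogens and two carbons. The new bond is C6-O4, and through it O4 gains a second neighbour and C6 a third. No bond breaks. C9-O4 drops to a single bond. C6-N2, triple in the reactant, is drawn as a double bond in the ring. N5-C9 rises to a double bond. The product is drawn with no formal charge on any atom, N5 and N2 included.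
The energies are electronic, in the gas phase; a reaction energy is the difference between the reactant and the product, each at its lowest located minimum; one set of geometries, optimised at B3LYP-D3(BJ)/def2-SVP, serves both levels. This step's reaction energy reads -31.4 kcal/mol at B3LYP-D3(BJ)/def2-SVP and -39.7 kcal/mol at ωB97M-V/def2-TZVP: a shift of -8.3 kcal/mol. In this class, with 134 steps counted, the shift has its median at -8.9 kcal/mol; -9.7 kcal/mol to -8.1 kcal/mol holds eight of ten; among those counted, this step lies inside that span. For a further step in this class, the reaction energy at ωB97M-V/def2-TZVP is estimated as the one at B3LYP-D3(BJ)/def2-SVP less 8.9 kcal/mol, give or take 0.8 kcal/mol (how far the span above reaches from its median); the margin is on the shift between the two levels alone, not on how accurate either level is. Worked on this step, -31.4 kcal/mol less 8.9 kcal/mol makes -40.3 kcal/mol; the value computed at ωB97M-V/def2-TZVP is -39.7 kcal/mol, 0.6 kcal/mol away, inside the margin.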